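`[H]/N=[C:9](/OCC)[C:3]#[N:1]`

Three atoms make up the ring in which everything happens here: C9, C3 and N1. In the starting material `[H]/N=[C:9](/OCC)[C:3]#[N:1]`, C9 is the carbon that carries the ethoxy group and the imine nitrogen, and it holds the cyano group through C3. N1 is the outer end of that cyano group and has nothing attached but C3. In the product `CCO[C:9](=N)[N+:1]#[C-:3]` the same two-atom unit is still there, but it is turned round. N1 now sits on C9 and bears a formal positive charge, while C3 is the free end with a formal negative charge. The whole change is `[H]/N=[C:9](/OCC)[C:3]#[N:1]>>CCO[C:9](=N)[N+:1]#[C-:3]`.

Reading the two drawings side by side, the list of bond changes is short. C9-N1 forms. C9-C3 breaks. The ethoxy group and the imine nitrogen stay on C9 throughout, and the two-atom unit keeps its own link as a drawn triple bond on both sides. So the unit has to swing across C9, and at some stage C9 is in touch with both of its atoms, which closes the ring of three.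

That leaves a handful of plain questions for the calculation. Does the swing pass through a resting place, or is it a single pass? Where on the way does the top of the hill lie? How high is that top? And where do C9, C3 and N1 stand at the two ends of the stretch in which the bonds change?

Two conventions are needed to read what comes next. On the energies, unless something else is named, an energy here is an electronic energy at B3LYP-D3(BJ)/def2-SVP in the gas phase, and a barrier is counted from the minimum at the reactant end of the path. On the bonds, the bond orders are of Wiberg's kind, in the IAO basis.

As for a resting place, the path runs in one stage.

Now to the walk itself, starting at the reactant end. The things to look at in the molecule are the distance from C9 to the outer nitrogen and the grip that C9 still has on C3. The calculation gives that at 2% of the stretch of the path in which the bonds change the electronic energy at B3LYP-D3(BJ)/def2-SVP in the gas phase is 32.8 kcal/mol above the minimum at the reactant end of the path, with C9-N1 at 2.21 Å (bond order 0.05), C9-C3 at 1.51 Å (0.93).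

The next thing to look for is the top of the hill. In the calculation, the transition state comes at 42% of the stretch of the path in which the bonds change. Judged by how far the bond changes have come, the transition state is central. Each of the two bonds to C9 has its own midpoint on the way, and the calculation places them as follows: C9-C3 is half changed at 43% of the stretch of the path in which the bonds change, and C9-N1 is half changed at 49% of that stretch.

How high is the top? For the path itself the calculation gives a barrier of 54.2 kcal/mol in electronic energy above the minimum at the reactant end of the path at B3LYP-D3(BJ)/def2-SVP in the gas phase. Energies taken on the same geometries give a barrier of 49.0 kcal/mol in electronic energy above the minimum at the reactant end of the path at ωB97M-V/def2-TZVP//B3LYP-D3(BJ)/def2-SVP in the gas phase.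

What remains is the product end of the stretch. There the same two distances are worth reading again, now with N1 as the atom next to C9 and C3 as the one that moves off. According to the calculation, at 97% of the stretch of the path in which the bonds change the electronic energy at B3LYP-D3(BJ)/def2-SVP in the gas phase is 30.2 kcal/mol above the minimum at the reactant end of the path, with C9-N1 at 1.44 Å (bond order 0.91), C9-C3 at 2.27 Å (0.05).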